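`[H]/[N:9]=[N:7]/[N:2](C)[CH2:8]C`

Begin with the groups on the reacting atoms: N2 carries a methyl group and an ethyl group, and the ethyl group is bound through its methylene carbon, C8. Here is the reaction as drawn: `[H]/[N:9]=[N:7]/[N:2](C)[CH2:8]C>>[H]/[N:9]=[N+:7](/[N-:2]C)[CH2:8]C`. A class here gathers steps in which the same bonds change; in this step a carbon-nitrogen bond forms and a carbon-nitrogen bond breaks; its fellow members are steps that start from one molecule, from two public data sets, recomputed here. The sorting looks at the changing bonds and at which of them share an atom, at nothing beyond in the molecule; the members hold up to 9 non-hydrogen atoms.

What is the reactant, then? You have one neutral open chain of three nitrogens: N9, N7 and N2. At one end stands N9, which bears a hydrogen and is joined to N7 by a double bond. In the middle stands N7, which bears no carbon and is joined to N2 by a single bond. At the other end stands N2, the one nitrogen of the chain with carbon on it, and it holds two carbons. And what sits on C8, apart from N2? Two hydrogens and a terminal carbon. Which bond breaks? C8-N2 breaks. Which bond forms? C8-N7 is the new bond, joining the methylene carbon to the middle nitrogen. You can see that the two changing bonds share C8, and that their nitrogens, N2 and N7, are neighbours. What is new in the product? N7 now bears the ethyl group and a formal positive charge, while N2 bears the methyl group alone and a formal negative charge.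

One level throughout, B3LYP-D3(BJ)/def2-SVP, gas phase, geometries and harmonic frequencies included; in this class one molecule passes through the saddle point; each barrier is taken from the minimum at the reactant end of the path. The zero-point energy is the vibrational energy left at absolute zero; the saddle point's share less the starting point's is added to the electronic barrier. This step's barrier goes from 74.0 kcal/mol in electronic energy to 71.0 kcal/mol with zero-point energy: by -3.0 kcal/mol. Over 49 counted steps of the class: a median correction of -2.2 kcal/mol, -3.1 kcal/mol to -1.4 kcal/mol for four in five; this step's correction lies inside that range. With only the electronic barrier of a further step in hand: take off 2.2 kcal/mol, keep 0.9 kcal/mol as margin; at least four of five counted steps lay inside. Here: 74.0 kcal/mol less 2.2 kcal/mol leaves 71.8 kcal/mol, against 71.0 kcal/mol computed: 0.8 kcal/mol apart, inside the margin.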